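In `[H]/N=[C:2]([C:9](=O)O)/[CH:1]=[N:4]/C>>C[N:4]([C:9](=O)O)[CH:1]=[C:2]=N` the bond to be made is C9-N4 and the bond to be broken is C9-C2. Its class: steps of two public data sets, computed anew, in which bonds between the same elements form, break and change their order in the same pattern. The reactant `[H]/N=[C:2](/[CH:1]=[N:4]/C)[C:9](=O)O` is a neutral, open-chain molecule built on the three-atom chain C2, C1, N4, with a carbon-nitrogen double bond on each side of the C2-C1 single bond. C2 has three neighbours: C1, the carboxyl carbon C9, and a terminal nitrogen that is doubly bonded to it and carries one hydrogen. C1 carries one hydrogen and is doubly bonded to N4. N4 carries a methyl group. C9 belongs to a carboxyl group, with one carbonyl oxygen and one hydroxyl group, and neither oxygen takes part in the bond changes. C2 and N4 are both bonded to C1 and have no bond to each other. The step carries the carboxyl group from C2 to N4 across C1, as one unit with both its oxygens attached. The two bonds at C1 also change their order: C2-C1 rises to a double bond, and C1-N4 drops to a single bond. At the saddle point the reacting atoms C9, C2, C1 and N4 form a ring of four atoms. No hydrogen changes its atom. The product `C[N:4]([CH:1]=[C:2]=N)[C:9](=O)O`, neutral as well, has C9-N4 as its new bond: N4 now bears the methyl group, the carboxyl group and C1, all by single bonds, and C2 now stands doubly bonded on both sides, to C1 and to its terminal nitrogen. Barriers from the minimum at the reactant end of the path, in electronic energy, in the gas phase, on geometries optimised at B3LYP-D3(BJ)/def2-SVP. This step's barrier is 59.2 kcal/mol at B3LYP/def2-SVP and 58.6 kcal/mol at B3LYP-D3(BJ)/def2-SVP: it moves by -0.6 kcal/mol. The 282 steps of its class computed alike show -0.1 kcal/mol in the median for that change, eight of ten between -0.8 kcal/mol and +0.5 kcal/mol: this step lies inside that span. Between B3LYP/def2-SVP and B3LYP-D3(BJ)/def2-SVP the class's median move is small, -0.1 kcal/mol: on a next step of this class computed alike it is the allowance that counts: 0.7 kcal/mol around the barrier at B3LYP/def2-SVP with the median added, as in eight of ten or more of these steps. For this step the sum is 59.1 kcal/mol and the barrier at B3LYP-D3(BJ)/def2-SVP 58.6 kcal/mol: 0.5 kcal/mol apart, within the allowance; taken as it is, the barrier at B3LYP/def2-SVP misses that at B3LYP-D3(BJ)/def2-SVP by 0.6 kcal/mol; this step is itself among the 282 steps counted.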